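We need two new bonds, and the drawing tells us where they go: `COC(=O)[c:6]1[n:5][n:1][cH:8][n:10][n:11]1.c1csc([C:9]#[CH:7])c1>>COC(=O)[C@:6]12[N:5]=[N:1][C@H:8]([N:10]=[N:11]1)[CH:7]=[C:9]2c1cccs1`. C6-C9 forms and C8-C7 forms. C6 is the ring carbon that carries the ester group, and C8 is the ring carbon that carries a hydrogen. On the other partner, C9 carries the thiophene ring and C7 carries a hydrogen. Nothing comes apart in the drawing: all six atoms of the starting ring stay joined to one another. What changes is how those ring bonds are drawn. C6-N5, C6-N11, N1-C8 and N10-C8 each drops to a single bond, while N5-N1 and N11-N10 each rises to a double bond. The triple bond C9-C7 ends as a double bond. In the product, C6 and C8 are the bridgeheads, joined through N5 and N1, through N11 and N10, and through C9 and C7. As drawn, from left to right, this step is a Diels-Alder reaction of an azine with an alkyne.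

The saddle point of this step and the minima on both sides are optimised at B3LYP-D3(BJ)/def2-SVP, and every other level we use is a single point on those geometries. How high is the barrier at each level? Which way does each change of level move it, and by how much? Before any energy goes on the board, we fix the convention: unless something else is named, barriers are counted from the separated molecules and given in electronic energy, in the gas phase, at B3LYP-D3(BJ)/def2-SVP.

We start with the dispersion term, taken by itself. At B3LYP-D3(BJ)/def2-SVP, in electronic energy, the D3(BJ) dispersion term lowers the barrier, counted from the separated molecules, by 12.2 kcal/mol.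

Next come the basis sets, with the functional left as it is. In electronic energy in the gas phase, the change from B3LYP-D3(BJ)/def2-SVP to B3LYP-D3(BJ)/6-31G(d)//B3LYP-D3(BJ)/def2-SVP lowers the barrier, counted from the separated molecules, by 1.9 kcal/mol. We write the second basis set beside it. In electronic energy in the gas phase, the change from B3LYP-D3(BJ)/def2-SVP to B3LYP-D3(BJ)/def2-TZVP//B3LYP-D3(BJ)/def2-SVP raises the barrier, counted from the separated molecules, by 3.4 kcal/mol. Then we change functional and basis set at once, and take the two remaining levels in turn. In electronic energy in the gas phase, the change from B3LYP-D3(BJ)/def2-SVP to M06-2X/6-311+G(d,p)//B3LYP-D3(BJ)/def2-SVP raises the barrier, counted from the separated molecules, by 5.7 kcal/mol. For the last of them, in electronic energy in the gas phase, the change from B3LYP-D3(BJ)/def2-SVP to ωB97X-D/def2-TZVP//B3LYP-D3(BJ)/def2-SVP raises the barrier, counted from the separated molecules, by 9.3 kcal/mol.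

Now we write down the barriers themselves, in the same order. Where the geometries were optimised, the calculation has a barrier that comes to 6.2 kcal/mol above the separated molecules, in electronic energy at B3LYP-D3(BJ)/def2-SVP in the gas phase. With the dispersion term taken away, we read a barrier that comes to 18.4 kcal/mol above the separated molecules, in electronic energy at B3LYP/def2-SVP//B3LYP-D3(BJ)/def2-SVP in the gas phase. For the first of the basis sets we write a barrier that comes to 4.3 kcal/mol above the separated molecules, in electronic energy at B3LYP-D3(BJ)/6-31G(d)//B3LYP-D3(BJ)/def2-SVP in the gas phase. Beside it stands a barrier that comes to 9.6 kcal/mol above the separated molecules, in electronic energy at B3LYP-D3(BJ)/def2-TZVP//B3LYP-D3(BJ)/def2-SVP in the gas phase. The single points with the other functionals then bring a barrier that comes to 11.9 kcal/mol above the separated molecules, in electronic energy at M06-2X/6-311+G(d,p)//B3LYP-D3(BJ)/def2-SVP in the gas phase. The last entry on this line is a barrier that comes to 15.5 kcal/mol above the separated molecules, in electronic energy at ωB97X-D/def2-TZVP//B3LYP-D3(BJ)/def2-SVP in the gas phase.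

What about the two ends of the path? We keep the same order for the reaction energies. Where the geometries were optimised, the calculation has a reaction energy of -42.2 kcal/mol between the separate, relaxed molecules of the two sides, in electronic energy at B3LYP-D3(BJ)/def2-SVP in the gas phase. With the dispersion term taken away, we read a reaction energy of -31.0 kcal/mol between the separate, relaxed molecules of the two sides, in electronic energy at B3LYP/def2-SVP//B3LYP-D3(BJ)/def2-SVP in the gas phase. Then the two basis sets come in, with a reaction energy of -44.6 kcal/mol between the separate, relaxed molecules of the two sides, in electronic energy at B3LYP-D3(BJ)/6-31G(d)//B3LYP-D3(BJ)/def2-SVP in the gas phase and a reaction energy of -37.0 kcal/mol between the separate, relaxed molecules of the two sides, in electronic energy at B3LYP-D3(BJ)/def2-TZVP//B3LYP-D3(BJ)/def2-SVP in the gas phase. The last two entries are a reaction energy of -41.4 kcal/mol between the separate, relaxed molecules of the two sides, in electronic energy at M06-2X/6-311+G(d,p)//B3LYP-D3(BJ)/def2-SVP in the gas phase and a reaction energy of -39.4 kcal/mol between the separate, relaxed molecules of the two sides, in electronic energy at ωB97X-D/def2-TZVP//B3LYP-D3(BJ)/def2-SVP in the gas phase.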